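Notes to self on the acetyl shift in `C[C:5](=O)[O:6]N[CH:7]=[O:8]`. On seeing the structures, the forecaster thought of an acyl transfer within one molecule, tied to a ring closure. As drawn, the acetyl carbon C5 sits on O6, O6 sits on the nitrogen, and the nitrogen carries the formyl group made of C7 and O8. In the product `C[C:5](=O)[O:8][CH:7]1N[O:6]1` the acetyl carbon is bonded to O8, and O6 is bonded to C7, so C7, the nitrogen and O6 make a three-membered ring. In labels: `C[C:5](=O)[O:6]N[CH:7]=[O:8]>>C[C:5](=O)[O:8][CH:7]1N[O:6]1`. C5-O6 breaks. C5-O8 forms. C7-O6 forms, which closes the small ring. C7-O8 is drawn double in the reactant and drops to a single bond in the product.

Now the forecaster's chain of thought, kept short. The forecaster pictured all the changes happening in one event, with C5 bridged between two oxygens while C7 would turn from a planar carbon into a tetrahedral ring carbon. The forecaster judged the acetyl carbon a reasonable acceptor, and it thought the nitrogen lone pair would push electron density onto the formyl oxygen and help the new bond to C5. The forecaster judged O6 a poor nucleophile toward C7, since it reasoned that O6 is tied to nitrogen and is itself leaving C5. The forecaster expected the product to lie above the reactant, since it thought conjugation of the amide and of the ester would be given up for a small ring, but it was mistaken about the ester: the product is still an ester, and only the amide conjugation is lost. The forecaster inferred that the transition state would look like the product and come late. The barrier was expected to be high for the same reasons. For the geometry, the forecaster expected the bond from C5 to O6 to be well stretched, and it expected the bond from C5 to O8 to be already fairly short.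

On to the calculation, geometry before energy. The reacting atoms C5, O6, C7 and O8 form a ring of four atoms at the saddle point, and the path has a single stage. For the leaving side of the acetyl group, the optimised structures have C5-O6 at 1.38 Å at the reactant end of the path and C5-O6 at 1.84 Å at the transition state. On that stretch: the forecast of 1.98 Å for C5-O6 came out 0.14 Å too long, which counts as a hit. The arriving side of the acetyl group has C5-O8 at 1.91 Å, on its way to C5-O8 at 1.36 Å at the product end of the path. The blind forecast of 1.82 Å for C5-O8 at the transition state came out 0.09 Å too short, which counts as a hit. The ring-closing contact shows C7-O6 at 1.63 Å.

How far has each bond come? A convention to note here: charges are IAO charges and bond orders are Wiberg bond orders in the IAO basis, at B3LYP-D3(BJ)/def2-SVP. Bond by bond, C5-O6 has covered 58% of the way to its product bond order at the transition state, and C7-O6 has covered 56% of the way to its product bond order. For the acyl acceptor bond, C5-O8 has covered 33% of the way to its product bond order. As an overall measure, the three forming and breaking bonds have made 49% of their change in bond order on average. Where that places the saddle point on the path: the blind forecast that the transition state would be late does not hold: the transition state is central.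

Energies now, with the convention written down once: unless something else is named, an energy here is an electronic energy at ωB97M-V/def2-TZVP on geometries from B3LYP-D3(BJ)/def2-SVP in the gas phase, and a barrier is counted from the minimum at the reactant end of the path. The product side comes with a reaction energy of 25.6 kcal/mol in electronic energy between the minima at the two ends of the path at ωB97M-V/def2-TZVP//B3LYP-D3(BJ)/def2-SVP in the gas phase. For the climb itself, with the saddle point and the minima on both sides kept as optimised at B3LYP-D3(BJ)/def2-SVP, the barrier in electronic energy above the minimum at the reactant end of the path in the gas phase comes to 65.6 kcal/mol at B3LYP-D3(BJ)/def2-SVP, 65.5 kcal/mol at M06-2X/def2-TZVP and 63.0 kcal/mol at ωB97M-V/def2-TZVP. As for the height, the blind forecast of 45.0 kcal/mol for the barrier in electronic energy above the minimum at the reactant end of the path at ωB97M-V/def2-TZVP//B3LYP-D3(BJ)/def2-SVP in the gas phase came out 18.0 kcal/mol too low.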